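On the left of `CN(C)c1ccc([C:5]#[C:7][CH2:2][O:1][S:9]C)cc1>>CN(C)c1ccc([C:5]([S@:9](C)=[O:1])=[C:7]=[CH2:2])cc1`, a para-dimethylaminophenyl group sits on the alkyne carbon C5, while the other alkyne carbon, C7, carries the methylene carbon C2. C2 bears two hydrogens and the oxygen O1, and O1 is bonded to the sulfur S9, which bears a methyl group. As drawn, from left to right, this step is a [2,3]-sigmatropic rearrangement of a propargylic sulfenate to an allenyl sulfoxide. In the reactant, the five atoms C5, C7, C2, O1 and S9 form an open chain with C5 and S9 at its two ends. The aryl ring with its dimethylamino group and the methyl group on sulfur stand outside that chain, and each keeps its bonds as drawn. Reactant and product are isomers. One bond forms, C5-S9, and it joins the two ends of the chain. One bond breaks, C2-O1, and it parts the oxygen from the methylene carbon. At the saddle point the reacting atoms form a ring of five atoms. Three further bonds differ in order between the two drawn structures. C7-C2, a single bond in the reactant, rises to a double bond. O1-S9, also single in the reactant, rises to a double bond. C5-C7, a triple bond in the reactant, is a double bond in the product. The new allene unit runs from C5 through C7 to a methylene end at C2, with the aryl group and S9 on C5. S9 now bears the methyl group, O1 and C5, and it is drawn with a defined configuration. Gas phase, electronic energies, barriers from the reactant at its lowest located minimum; the geometries come from B3LYP-D3(BJ)/def2-SVP. This step's barrier reads 22.4 kcal/mol at B3LYP-D3(BJ)/def2-SVP and 23.8 kcal/mol at ωB97M-V/def2-TZVP, a move by +1.4 kcal/mol. That move has a median of +1.7 kcal/mol in its class (42 steps computed alike) and runs from +0.2 kcal/mol to +3.6 kcal/mol in eight of ten: this step lies inside that span. What to allow for on a next step of this class computed alike: 1.9 kcal/mol around the barrier at B3LYP-D3(BJ)/def2-SVP with the class's median added, as in eight of ten or more of these steps. This step's own sum, 24.1 kcal/mol, misses its barrier at ωB97M-V/def2-TZVP by 0.3 kcal/mol: within the allowance; taken as it is, the barrier at B3LYP-D3(BJ)/def2-SVP misses that at ωB97M-V/def2-TZVP by 1.4 kcal/mol; this step is one of the 42 steps counted.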